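Groups around the reacting atoms, read off the drawing `FC(F)(F)[C:6]([CH:4]=[C:1]=[O:10])=[O:9].[CH:8]#[CH:7]>>FC(F)(F)[c:6]1[cH:4][c:1](=[O:10])[cH:7][cH:8][o:9]1`: the trifluoromethyl group sits on C6, which is directly bonded to the reacting O9, and C1, the other reacting atom of that molecule, is bonded to O10 and C4 alone.

The step drawn here, read from left to right, is a [4+2] cycloaddition of an alpha-oxoketene with an alkyne to a 4H-pyran-4-one.

The left side has two molecules. One is the ketene: O10, C1 and C4 form the cumulated chain, C4 carries one hydrogen and links to C6, and C6 is a ketone carbon bearing O9 and the trifluoromethyl group. The other is acetylene, with C7 and C8 joined by a triple bond and one hydrogen on each. The right side has one molecule, a six-membered ring of O9, C6, C4, C1, C7 and C8, with O10 outside the ring on C1 and the trifluoromethyl group outside it on C6. Two bonds are new: O9-C8 and C1-C7. No pair of bonded atoms comes apart. As drawn, C6-C4 rises to a double bond, O9-C6 drops to a single bond, C4-C1 drops to a single bond, and C8-C7 goes from triple to double.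

Each reaction energy is taken between the separate, relaxed molecules of the two sides; the energies are electronic, in the gas phase; the geometries come from B3LYP-D3(BJ)/def2-SVP and stay the same at both levels.

From B3LYP-D3(BJ)/def2-SVP to B3LYP-D3(BJ)/def2-TZVP this step's reaction energy goes from -64.3 kcal/mol to -56.8 kcal/mol; that is a shift of +7.5 kcal/mol.

For this class (277 counted steps), the median shift is +7.7 kcal/mol, with eight of ten between +7.0 kcal/mol and +8.8 kcal/mol; this step, one of those counted, lies inside that span.

For a further step in this class, the estimate of the reaction energy at B3LYP-D3(BJ)/def2-TZVP is the value at B3LYP-D3(BJ)/def2-SVP plus 7.7 kcal/mol; 1.1 kcal/mol is the margin (how far that span reaches from its median); what the margin covers is the shift's spread among the counted steps, not the error of either level.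

On this step: -64.3 kcal/mol plus 7.7 kcal/mol gives -56.6 kcal/mol; at B3LYP-D3(BJ)/def2-TZVP the calculation gives -56.8 kcal/mol, 0.2 kcal/mol away, inside the margin.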